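The bonds to be made and broken are read from the labelled atoms of this reaction: `CC[n:6]1[n:1][c:9](-c2cccc(F)c2)[o:7][c:8]1=O>>CC[N-:6][N+:1]#[C:9]c1cccc(F)c1.O=[C:8]=[O:7]`. As drawn, from left to right, this step is a loss of carbon dioxide from a 1,3,4-oxadiazol-2(3H)-one to a nitrile imine. The reactant is a single molecule that carries no formal charge, a five-membered ring with two nitrogens, one oxygen and two carbons in it. Its ring atoms run N6, N1, C9, O7, C8 and back to N6. An ethyl group stands on N6, a meta-fluorophenyl group stands on C9, and C8 carries a carbonyl oxygen outside the ring. Two ring bonds break: C9-O7 and N6-C8. Their loss cuts the ring into two fragments, one of three ring atoms, N6, N1 and C9, and one of two, C8 and O7. No two atoms are joined on the product side that were apart in the reactant, and the product side holds two molecules and no ring but that of the meta-fluorophenyl group. One of them is carbon dioxide, `O=[C:8]=[O:7]`, in which C8 bears O7 and the former carbonyl oxygen. C8-O7 rises to a double bond. The other product is the open chain `CC[N-:6][N+:1]#[C:9]c1cccc(F)c1`, with the ethyl group at one end and the meta-fluorophenyl group at the other. C9-N1 rises to a triple bond. In that chain N1 carries a formal positive charge and N6 a formal negative charge. The two reaction energies told here are taken between the separate, relaxed molecules of the two sides, as the product side's energy less the reactant side's; the geometries, the harmonic frequencies and the energies all come from one level, B3LYP-D3(BJ)/def2-SVP in the gas phase; in this class one molecule becomes two; free energies are for ideal gases at 298.15 K, each species at 1 atm. A correction of -16.2 kcal/mol leads from this step's reaction energy of 50.0 kcal/mol in electronic energy to 33.8 kcal/mol in free energy. The entropy term alone comes to -13.6 kcal/mol: two molecules move and turn freely where one did, and what was vibration is now free motion; the rest of the correction, -2.6 kcal/mol, is zero-point energy and thermal enthalpy. Taking every class together, over 8,144 computed steps in which one molecule becomes two, none larger than 24 non-hydrogen atoms, -15.1 kcal/mol is the median correction, and from -17.1 kcal/mol to -13.3 kcal/mol lie four in five; for a step whose class is not counted, that gives: electronic reaction energy less 15.1 kcal/mol, margin 2.0 kcal/mol. That margin comes from the steps counted, most of which lose a small molecule, and does not hold for every class: many steps that split a molecule take off about 18 kcal/mol. Set apart as this class, 111 counted steps show a median correction of -16.4 kcal/mol, with -16.9 kcal/mol to -15.7 kcal/mol for four in five; this step's own correction lies inside that range. On a further step of the class the estimate of the reaction energy in free energy is its electronic reaction energy less 16.4 kcal/mol, give or take 0.7 kcal/mol, that range's farthest reach from its median; the margins told here describe the correction's spread, not the reaction energy's accuracy. On this step the coarser rule gives 34.9 kcal/mol against 33.8 kcal/mol computed: 1.1 kcal/mol apart, inside the coarser rule's margin of 2.0 kcal/mol. With the class's median instead, 50.0 kcal/mol less 16.4 kcal/mol makes 33.6 kcal/mol, 0.2 kcal/mol away from the computed 33.8 kcal/mol, inside the class's margin of 0.7 kcal/mol; on this step the class's rule is the closer of the two.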